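The groups at the reacting atoms can be read straight from the drawn step, `CC(C)C[C:9]1=[CH:7][CH2:2][S:5](=O)(=O)[CH2:8][CH:6]=[CH:10]1>>CC(C)C/[C:9]([CH:7]=[CH2:2])=[CH:10]/[CH:6]=[CH2:8].O=[S:5]=O`. The reactant `CC(C)C[C:9]1=[CH:7][CH2:2][S:5](=O)(=O)[CH2:8][CH:6]=[CH:10]1` is a single ring of seven atoms, running C9, C7, C2, S5, C8, C6, C10 and back to C9. S5 is the sulfur atom of a sulfonyl group: beyond its two ring bonds it carries two oxygen atoms, each joined by a double bond. Its two ring neighbours, C2 and C8, are methylene groups, each with two hydrogens and no further substituent. C2 is joined to C7 and C8 is joined to C6, and C7 and C6 are alkene carbons with one hydrogen each. The ring holds two carbon-carbon double bonds, C7-C9 and C6-C10, linked through the single bond C9-C10. The one substituent on the carbon skeleton is an isobutyl group on C9, an alkene carbon with no hydrogen, while C10 bears one hydrogen. Counted along the ring, C9 stands two bonds from C2 and three bonds from C8, so the two methylene groups beside the sulfur atom are not equivalent as drawn. As drawn, from left to right, this step is a cheletropic loss of sulfur dioxide from a 2,7-dihydrothiepine 1,1-dioxide to a hexa-1,3,5-triene whose middle double bond is cis along the chain. Two bonds break, C2-S5 and C8-S5, and S5 leaves with both of its oxygen atoms as `O=[S:5]=O`. The six ring carbons stay joined in the same sequence, now an open chain running C2, C7, C9, C10, C6, C8. In that chain, the triene `[CH2:8]=[CH:6]/[CH:10]=[C:9](\[CH:7]=[CH2:2])CC(C)C`, double and single bonds alternate. C2-C7 rises to a double bond, C6-C8 rises to a double bond, and C9-C10 rises to a double bond. C7-C9 drops to a single bond, and C10-C6 drops to a single bond. C2 and C8 are now the two methylene ends of the triene. The isobutyl group stays on C9, which is one of the two carbons of the middle double bond and also carries the vinyl unit made of C7 and C2. C10, the other carbon of that double bond, carries its hydrogen and the vinyl unit made of C6 and C8. At B3LYP-D3(BJ)/def2-SVP in the gas phase: electronic energies, counted from the minimum at the reactant end of the path; a bond's progress is the share made of its change in Wiberg bond order between the path's two ends. The barrier comes to 19.7 kcal/mol, the reaction energy to +10.2 kcal/mol. The saddle point has C2-S5 at 2.50 Å (bond order 0.21) and C8-S5 at 2.23 Å (bond order 0.35). 63%: so far, on the mean, the two breaking bonds have come at the saddle point; over 106 steps of the class, computed alike, the median is 64%, and the middle eight tenths run from 59% to 67%: this step lies inside that span. Of these steps the half with a reaction energy of +12.3 kcal/mol or under has its saddle points at a median of 63%, the other half at 65%: 2 points apart, the less uphill half the less far along, but step by step the tie is weak (a correlation of +0.47 between reaction energy and progress; under +0.50): in this class the two halves do not part clearly; this step is of the less uphill half. Three classes, computed alike and ordered by their median reaction energies, each with that median and, behind it, the median of how far the bonds have come at its saddle points: 40 steps of the kind an addition of a singlet carbene to an alkene (cyclopropanation): -47.4 kcal/mol, 34%; 2,211 steps of the kind a Claisen-type [3,3]-sigmatropic rearrangement of an allyl vinyl or allyl aryl ether, sulfide or amine: -16.3 kcal/mol, 44%; this step's own class, 106 steps: +12.3 kcal/mol, 64%. Eight of ten or more of the steps of this step's class keep within 5 points of its median; allow for as much on a next step of the class. On the same geometries the more reliable ωB97M-V/def2-TZVP gives this step a barrier of 36.6 kcal/mol and a reaction energy of +21.7 kcal/mol. At ωB97M-V/def2-TZVP the median reaction energy for this step's class would be about +22 kcal/mol in place of +12.3 kcal/mol.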